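The reaction `CO[C:7]1=[C:9](c2cccnc2)[C@H:2]2CC[C@@H:8]1[C:6]2=[O:3]>>CO[C:7]1=[CH:8]CC[CH:2]=[C:9]1c1cccnc1.[C-:6]#[O+:3]` has to break C2-C6 and C8-C6, the two bonds that hold the carbonyl carbon C6 to the ring, and it joins no pair of atoms that stand apart in the reactant. The reactant is a ketone: C6 carries O3 as its carbonyl oxygen and is joined to C2 and C8, two carbons of a six-membered carbon ring that each bear one hydrogen. On one side of that ring, C2 and C8 are linked by two methylene groups. On the other side they are linked by C9 and C7, which share a double bond. C9, the neighbour of C2, bears a pyridyl group, and C7, the neighbour of C8, bears a methoxy group. The two products are a diene and carbon monoxide. In the diene, C2-C9 rises to a double bond, C7-C8 rises to a double bond, and C9-C7 drops to a single bond. In the carbon monoxide, C6-O3 rises to a triple bond, and C6 now bears O3 alone.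

The numbers of 33 reactions of our own computing, each, as drawn, a cheletropic loss of carbon monoxide from a cyclic ketone to a diene, stand together on a card (a summary in numbers, counted over reactions of one class) of this reaction's class; they all start from a 7-norbornenone with groups on both carbons of the double bond; their size: 15 to 19 non-hydrogen atoms in all. Electronic energies throughout, at ωB97M-V/def2-TZVP//B3LYP-D3(BJ)/def2-SVP in the gas phase; barriers are measured from the minimum at the reactant end of the path. Half of the card's barriers lie under 38.1 kcal/mol, half over it; the middle eight tenths reach from 35.6 kcal/mol to 39.3 kcal/mol. Tried on its own members, each left out in turn, the median of the others misses the calculated barrier by 1.2 kcal/mol on the mean; 82% of these estimates lie within two kcal/mol. Made without this reaction, the estimate is 38.1 kcal/mol. This reaction's barrier from the calculation itself is 38.9 kcal/mol. Against the card's middle eight tenths this barrier lies inside the span. The estimate came out 0.8 kcal/mol too low, a miss smaller than the card's mean error of 1.2 kcal/mol. For the two breaking bonds the card keeps two counts: one of the shorter and one of the longer in each reaction; at the saddle point, for the shorter breaking bond (C2-C6 here) eight of ten of the card's reactions have 1.96 Å to 2.10 Å, the card estimates 2.05 Å, and the calculation gives 1.96 Å; for the longer breaking bond (C8-C6 here) eight of ten of the card's reactions have 2.11 Å to 2.27 Å, the card estimates 2.15 Å, and the calculation gives 2.24 Å.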